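Let us begin at the reactant end of the path, where you have two separate molecules in front of you. Here is the step as drawn, with labels on the reacting atoms: `FC(F)(F)[C:3]#[N+:7][O-:1].CC[C:4](C(F)(F)F)=[O:5]>>CC[C@@:4]1(C(F)(F)F)[O:1][N:7]=[C:3](C(F)(F)F)[O:5]1`. As drawn, from left to right, this step is a 1,3-dipolar cycloaddition of a nitrile oxide to a carbonyl group.

Take the left-hand molecule. C3 carries a trifluoromethyl group and is joined by a triple bond to N7, which has a formal positive charge, and N7 is joined to O1, which has a formal negative charge. That gives you a chain of three atoms, O1, N7 and C3, with an oxygen at one end and a carbon at the other. Now the right-hand molecule. C4 carries an ethyl group and a trifluoromethyl group and is joined by a double bond to O5.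

Compare the two sides of the arrow and you can name what must change. C3-O5 forms, and O1-C4 forms. O5-C4 drops to a single bond. C3-N7, triple on the left of the arrow, is drawn double on the right. Each end of the chain binds one atom of the carbonyl group, so a ring closes. In the drawn product that ring has five atoms, running C4, O1, N7, C3, O5 and back to C4, and C4 still holds its ethyl and trifluoromethyl groups.

Now we walk along the path, and two conventions come with us. Unless the sentence names something else, read every energy as electronic energy at B3LYP-D3(BJ)/def2-SVP in the gas phase and every barrier as measured from the complex of the two partners. Bond orders are Wiberg bond orders in the IAO basis.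

How far apart are C3 and O5, and O1 and C4, at the start of the stretch in which the bonds change? In the calculation, at 3% of the stretch of the path in which the bonds change, the electronic energy at B3LYP-D3(BJ)/def2-SVP in the gas phase is 8.9 kcal/mol above the complex of the two partners, with C3-O5 at 2.33 Å (bond order 0.05), O1-C4 at 2.48 Å (0.07).

How high is the climb? The calculation gives a barrier of 16.9 kcal/mol at B3LYP-D3(BJ)/def2-SVP in the gas phase, in electronic energy, above the complex of the two partners. Beside it stands a barrier of 17.5 kcal/mol at ωB97M-V/def2-TZVP//B3LYP-D3(BJ)/def2-SVP in the gas phase, in electronic energy, above the complex of the two partners.

Where does the transition state lie? The calculation finds that 39% of the stretch of the path in which the bonds change lies before the transition state. Judged by how far the bond changes have come at the transition state, 29% on average (under 40% early, over 60% late), the transition state is early; the per cent of the stretch says where it lies on the way, which is another measure. Along the path the bonds change in one stage.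

Now return to the same two pairs of atoms, C3 with O5 and O1 with C4. On the computed path, at 98% of the stretch of the path in which the bonds change, the electronic energy at B3LYP-D3(BJ)/def2-SVP in the gas phase is 22.2 kcal/mol below the complex of the two partners, with C3-O5 at 1.39 Å (bond order 1.01), O1-C4 at 1.55 Å (0.85). From the point at 98% of that stretch the energy has 7.2 kcal/mol yet to fall to the minimum at the product end of the path. For the whole step you get a -29.4 kcal/mol reaction energy at B3LYP-D3(BJ)/def2-SVP in the gas phase, in electronic energy, between the minima at the two ends of the path. B3LYP-D3(BJ)/def2-SVP puts this step's reaction energy too high: on the same geometries ωB97M-V/def2-TZVP gives -39.2 kcal/mol.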